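Which way round does the alkyne add to this nitrogen partner, and how high is the barrier each way?

Let us start with what is drawn, before any energy. In `CC(=O)[N-:1][N+:3](C)=[CH2:8]` the reacting ends are N1 and C8. N1 carries the acetyl group and a formal negative charge. Its neighbour N3 carries a methyl group and a formal positive charge, and C8 is a methylene end, doubly bonded to N3. In `FC[C:9]#[CH:4]` the triple bond joins C4, which bears only a hydrogen, to C9, which bears the fluoromethyl group.

Now count the options. The partner has two ends and the alkyne has two ends, so there are two ways to pair them, and each closes a five-membered ring. One way runs `CC(=O)[N-:1][N+:3](C)=[CH2:8].FC[C:9]#[CH:4]>>CC(=O)[N:1]1[N:3](C)[CH2:8][C:9](CF)=[CH:4]1`. Here C8-C9 forms and N1-C4 forms. Its product is `CC(=O)[N:1]1[CH:4]=[C:9](CF)[CH2:8][N:3]1C`, and this is the substituted carbon at carbon path, with the fluoromethyl group on the ring carbon joined to C8. The other way runs `CC(=O)[N-:1][N+:3](C)=[CH2:8].FC[C:9]#[CH:4]>>CC(=O)[N:1]1[N:3](C)[CH2:8][CH:4]=[C:9]1CF`. Here C8-C4 forms and N1-C9 forms. Its product is `CC(=O)[N:1]1[C:9](CF)=[CH:4][CH2:8][N:3]1C`, and this is the substituted carbon at nitrogen path, with the fluoromethyl group on the ring carbon joined to N1. On both paths C8-N3 drops to a single bond, and the triple bond of the alkyne ends as a double bond.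

What would one expect from these structures? The forecaster reasoned that the electronic effects would nearly balance. It reasoned that N1 was the tight end of the partner between its acetyl group and the methylated N3. Bringing C9 up to N1 should press the fluoromethyl group against those groups. Placing C9 against the open C8 should avoid that contact and should let the carbon-carbon bond form at the free end. The forecaster expected that the substituted carbon at carbon path would have the lower barrier.

Here the level is ωB97M-V/def2-TZVP//B3LYP-D3(BJ)/def2-SVP in the gas phase, energies are told in electronic energy and a barrier is measured from the separated molecules, save where something else is named. Turning to the two barriers, the blind forecast that the substituted carbon at carbon path would have the lower barrier does not hold: the barrier in electronic energy above the separated molecules at ωB97M-V/def2-TZVP//B3LYP-D3(BJ)/def2-SVP in the gas phase on the substituted carbon at carbon path, 9.0 kcal/mol, and that on the substituted carbon at nitrogen path, 8.8 kcal/mol, are about the same.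

Let us walk up each path to see what the two saddle points look like. By bond order is meant the Wiberg bond order in the IAO basis, at B3LYP-D3(BJ)/def2-SVP. Take the substituted carbon at carbon path. Its saddle point has C8-C9 at 2.25 Å and N1-C4 at 2.32 Å at the transition state of the substituted carbon at carbon path. C8-C9 has covered 30% of the way to its product bond order, and N1-C4 has covered 22% of the way to its product bond order.

Now take the substituted carbon at nitrogen path. Its saddle point has C8-C4 at 2.12 Å and N1-C9 at 2.48 Å at the transition state of the substituted carbon at nitrogen path. C8-C4 has covered 35% of the way to its product bond order, and N1-C9 has covered 17% of the way to its product bond order.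

Back to the energies of these two structures: the barrier in electronic energy above the separated molecules at ωB97M-V/def2-TZVP//B3LYP-D3(BJ)/def2-SVP in the gas phase of the substituted carbon at nitrogen path and that of the substituted carbon at carbon path lie 0.2 kcal/mol apart, which counts as about the same. The substituted carbon at nitrogen path and the substituted carbon at carbon path lie too close to name a winner.

You may also ask where each saddle point sits along its path. The transition state is early in both paths. Within the second structure, at the transition state of the substituted carbon at nitrogen path, N1-C9 is less advanced than C8-C4.

Next come the products at the far side of each path. The reaction energy in electronic energy between the separate, relaxed molecules of the two sides at ωB97M-V/def2-TZVP//B3LYP-D3(BJ)/def2-SVP in the gas phase on the substituted carbon at carbon path, -65.8 kcal/mol, and that on the substituted carbon at nitrogen path, -66.4 kcal/mol, are about the same.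

A second pair of barriers remains for you to compare. One is a 5.2 kcal/mol barrier in electronic energy above the separated molecules at B3LYP-D3(BJ)/def2-SVP in the gas phase on the substituted carbon at carbon path. The other is a 4.2 kcal/mol barrier in electronic energy above the separated molecules at B3LYP-D3(BJ)/def2-SVP in the gas phase on the substituted carbon at nitrogen path.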